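Let us draw the two partners on the board and read what sits where. The first is `c1ccc([C:8]#[N+:9][CH2-:5])cc1`: C8 carries a phenyl ring and is bonded to N9, which bears the formal positive charge, and N9 is bonded to C5, a methylene end with the formal negative charge. The second is `C[C:1]#[C:4]c1ccoc1`: an alkyne whose C1 carries a methyl group and whose C4 carries a furan ring. Each partner brings two reacting carbons, and we can pair them in two ways.

Path 2 is this one: `c1ccc([C:8]#[N+:9][CH2-:5])cc1.C[C:1]#[C:4]c1ccoc1>>C[C:1]1=[C:4](c2ccoc2)[C:8](c2ccccc2)=[N:9][CH2:5]1`. Here C8-C4 forms and C5-C1 forms, which puts the phenyl-bearing carbon beside the furan-bearing carbon and joins the methylene end to the methyl-bearing carbon. Path 1 pairs them the other way: `c1ccc([C:8]#[N+:9][CH2-:5])cc1.C[C:1]#[C:4]c1ccoc1>>C[C:1]1=[C:4](c2ccoc2)[CH2:5][N:9]=[C:8]1c1ccccc1`. Now C8-C1 forms and C5-C4 forms, which puts the phenyl-bearing carbon beside the methyl-bearing carbon and joins the methylene end to the furan-bearing carbon. Each drawn product holds a five-membered ring with the nitrogen in it.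

What should we look for before any numbers? From the structures alone, the forecaster took C5 to be the strongly nucleophilic end of the dipole, with C8 the weaker terminus, which is probably mistaken: in a nitrile ylide like this one, the more nucleophilic end is usually the nitrile carbon, C8. The forecaster thought that C1 would accept electron density best, since attack there would leave partial negative charge on C4 spread into the furan ring. From those premises, the forecaster reasoned that pairing C5 with C1 and C8 with C4 would be the electronic match. The forecaster judged that the two flat arenes could rotate out of the plane and that the cost of placing them side by side would be secondary. The forecaster expected that path 2 would have the lower barrier.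

What follows is electronic energy at ωB97M-V/def2-TZVP on geometries from B3LYP-D3(BJ)/def2-SVP in the gas phase wherever nothing else is named, with each barrier counted from the separated molecules. The blind forecast that path 2 would have the lower barrier does not hold: the barrier in electronic energy above the separated molecules at ωB97M-V/def2-TZVP//B3LYP-D3(BJ)/def2-SVP in the gas phase on path 2, 10.1 kcal/mol, and that on path 1, 11.0 kcal/mol, are about the same.

Now we walk up to each saddle point, path 2 first. The bond orders are of Wiberg's kind, in the IAO basis, at B3LYP-D3(BJ)/def2-SVP. Take path 2 and look at its two new bonds. The optimised structure has 2.49 Å for C8-C4 and 2.43 Å for C5-C1 at the transition state of path 2. The two forming bonds have made 19% of their change in bond order on average. At the transition state of path 2, C5-C1 and C8-C4 are about equally far along.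

Then we turn to path 1 and its own pair of bonds. The computed structure has 2.40 Å for C8-C1 and 2.49 Å for C5-C4 at the transition state of path 1. The two forming bonds have made 20% of their change in bond order on average. C8-C1 and C5-C4 are about equally far along at the transition state of path 1.

Now we set the two heights beside each other. The barrier in electronic energy above the separated molecules at ωB97M-V/def2-TZVP//B3LYP-D3(BJ)/def2-SVP in the gas phase of path 1 and that of path 2 lie 0.9 kcal/mol apart, which counts as about the same. Path 2 and path 1 lie too close to name a winner.

What do the two saddle points look like side by side? How far along are the forming bonds on each path? The mean share of their change in bond order that the two forming bonds have made at the transition state of path 2, 19%, and that at the transition state of path 1, 20%, are about the same. The transition state is early in both paths. How evenly do the two bonds share the work? The synchronicity at the transition state of path 2, 0.87, is smaller than that at the transition state of path 1, 0.95.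

And where do the two ring products lie relative to the starting pair? The reaction energy in electronic energy between the separate, relaxed molecules of the two sides at ωB97M-V/def2-TZVP//B3LYP-D3(BJ)/def2-SVP in the gas phase on path 2, -94.1 kcal/mol, and that on path 1, -94.0 kcal/mol, are about the same.

We take one more look, at the level of the geometries themselves: the barrier in electronic energy above the separated molecules at B3LYP-D3(BJ)/def2-SVP in the gas phase on path 2, 7.1 kcal/mol, is lower than that on path 1, 8.2 kcal/mol.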